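`[H]/[N:6]=[C:8](\O)[O:9][C:3](=C)N`

Note to self: four reacting atoms make up the ring at the saddle point, C3, O9, C8 and N6, and every bond that changes lies along that ring. The step as drawn: `[H]/[N:6]=[C:8](\O)[O:9][C:3](=C)N>>C=[C:3](N)[NH:6][C:8](O)=[O:9]`. A carbon-nitrogen bond forms, a carbon-oxygen bond breaks, a carbon-oxygen single bond becomes a double bond and a carbon-nitrogen double bond becomes a single bond: this pattern the step shares with the other members of its class, steps that start from one molecule, all from two public data sets, all recomputed at one level. Membership goes by the changing bonds and by which of them share an atom, not by what else the molecule bears; the largest member has 9 non-hydrogen atoms.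

The reactant is a single neutral molecule in which O9 bridges two carbons, C3 and C8. C3 is an alkene carbon: it has a double bond to a methylene end, carries an amino group, and has a single bond to O9. C8 has three neighbours, all of them heteroatoms: O9 by a single bond, a hydroxyl group by a single bond, and N6 by a double bond. N6 carries one hydrogen. As drawn, N6 has no bond to C3; the two atoms are connected through C8 and O9.

Four bonds change, two at C3 and two at C8. C3-N6 forms and C3-O9 breaks. C8-O9 rises to a double bond and C8-N6 drops to a single bond. In the product, N6 is the bridge between C3 and C8 and has its hydrogen, and O9 is a carbonyl oxygen bonded to C8 alone.

Measured from the minimum at the reactant end of the path, the two barriers share one level, B3LYP-D3(BJ)/def2-SVP, which also gave geometries and harmonic frequencies; the gas counts as ideal, 1 atm, 298.15 K; in this class one molecule passes through the saddle point. Zero-point energy, thermal enthalpy and entropy all change on the way up; the first two changes, and minus the temperature times the third, make the electronic barrier a free energy of activation. In electronic energy the barrier is 39.9 kcal/mol, in free energy 38.4 kcal/mol: this step's correction comes to -1.5 kcal/mol. 46 steps of the class are counted: their median correction is -1.9 kcal/mol, and four of five run from -3.6 kcal/mol to -0.4 kcal/mol; this step's correction lies inside that range. With 1.9 kcal/mol taken off, the electronic barrier met the barrier in free energy within 1.7 kcal/mol in at least four of five counted steps; the same serves for a further step of the class. On this step the rule predicts 38.0 kcal/mol, the calculation finds 38.4 kcal/mol, 0.4 kcal/mol away, inside the margin.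

How often such an estimate holds was counted on some computed cases of the class; for further cases it may hold less often.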